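Let us begin with what the forecaster could see: the two structures, the bonds that change, the level, the medium and the question put to it. Any number of the calculation lay out of its sight. We draw the step on the board: `c1cc(/[CH:4]=[CH:1]/[CH2:9][S:3][C:5]#[N:2])ccn1>>c1cc([C@@H:4]([N:2]=[C:5]=[S:3])[CH:1]=[CH2:9])ccn1`.

Let us stay with the drawing for a moment. On the left, a pyridine ring bears C4, C4 is doubly bonded to C1, C1 is joined to the methylene carbon C9, and C9 is joined to S3, which carries the cyano group of C5 and N2. On the right, N2 sits on C4, C5 stands between N2 and S3, and a terminal double bond joins C1 and C9. N2-C4 forms and S3-C9 breaks. C1-C4 drops to a single bond and N2-C5 to a double bond, while C9-C1 and C5-S3 each rise to a double bond.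

The step drawn here, read from left to right, is a [3,3]-sigmatropic rearrangement of an allylic cyanate or thiocyanate to an isocyanate or isothiocyanate.

The forecaster reasoned that the pyridyl ring at C4 stabilised the reactant through conjugation with the alkene. That conjugation should be lost once C4 turned tetrahedral, and the loss should nudge the barrier up. The forecaster thought that the same ring could also stabilise positive character developing at C4, which is probably mistaken, since a pyridyl ring joined para to its nitrogen is electron-withdrawing. The forecaster judged the sulfur-carbon bond to be weak. Its breaking should run ahead of the formation of the nitrogen-carbon bond. The forecaster pictured S3-C9 stretched at the transition state and N2-C4 still long and only partly formed. The forecaster concluded that the transition state would be central and that the barrier would carry the cost of the lost conjugation.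

Now we leave the drawing and go to the calculation. From here on, energies are given in electronic energy at B3LYP-D3(BJ)/def2-TZVP//B3LYP-D3(BJ)/def2-SVP in the gas phase and a barrier is counted from the minimum at the reactant end of the path, unless something else is named. How high is the saddle point? The barrier in electronic energy above the minimum at the reactant end of the path in the gas phase, always with the saddle point and the minima on both sides as optimised at B3LYP-D3(BJ)/def2-SVP, comes to 18.8 kcal/mol at B3LYP-D3(BJ)/def2-SVP, 26.2 kcal/mol at M06-2X/6-31G(d), 27.4 kcal/mol at ωB97M-V/def2-TZVP, 26.1 kcal/mol at ωB97X-D/6-311+G(d,p) and 19.7 kcal/mol at B3LYP-D3(BJ)/def2-TZVP. The blind forecast of 27.0 kcal/mol for the barrier in electronic energy above the minimum at the reactant end of the path at B3LYP-D3(BJ)/def2-TZVP//B3LYP-D3(BJ)/def2-SVP in the gas phase was 7.3 kcal/mol too high.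

Next on the board comes a reaction energy of -1.8 kcal/mol between the minima at the two ends of the path, in electronic energy at B3LYP-D3(BJ)/def2-TZVP//B3LYP-D3(BJ)/def2-SVP in the gas phase. What about a surrounding medium? At B3LYP-D3(BJ)/def2-SVP, in electronic energy, the SMD (solvation model based on density) continuum model of acetonitrile in place of the gas phase moves the barrier, counted from the reactant at its lowest located minimum, by 0.1 kcal/mol: the two values count as about the same. For the second solvent, at B3LYP-D3(BJ)/def2-SVP, in electronic energy, the SMD (solvation model based on density) continuum model of toluene in place of the gas phase moves the barrier, counted from the reactant at its lowest located minimum, by 0.2 kcal/mol: the two values count as about the same.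

Let us turn to the geometry of the new bond, where we write down N2-C4 measuring 1.44 Å at the product end of the path, and beside it N2-C4 measuring 2.11 Å at the transition state. The forecast of 2.20 Å for N2-C4 was 0.09 Å too long, which counts as a hit. For the bond that breaks, we have S3-C9 measuring 1.88 Å at the reactant end of the path, and then S3-C9 measuring 2.77 Å at the transition state. The forecast of 2.55 Å for S3-C9 was 0.22 Å too short.

We go on to the bonding at the saddle point, and the bond orders are of Wiberg's kind, in the IAO basis and the charges are IAO charges, at B3LYP-D3(BJ)/def2-SVP. The new bond carries a bond order of 0.32 for N2-C4 at the transition state, and the old one carries a bond order of 0.23 for S3-C9. In the thiocyanate unit we find a bond order of 1.57 for C5-S3 and a bond order of 2.35 for N2-C5. On the allyl side we find a bond order of 1.64 for C9-C1 and a bond order of 1.31 for C1-C4. How far has each bond come? N2-C4 has covered 33% of the way to its product bond order, and S3-C9 has covered 76% of the way to its product bond order. The two forming and breaking bonds have made 54% of their change in bond order on average. As for the look of the saddle point, the blind forecast that the transition state would be central holds: this is a central transition state.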